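The forecaster could see the structures and the bonds that change, and it could see no number of the calculation. The reaction as drawn is `O=C1CC[N+:6](=[CH2:9])[N-:3]1.COCC[C:8]#[CH:2]>>COCC[C:8]1=[CH:2][N:3]2C(=O)CC[N:6]2[CH2:9]1`.

As drawn, from left to right, this step is a 1,3-dipolar cycloaddition of an azomethine imine to an alkyne.

What do the structures offer? Partner A is `[CH2:9]=[N+:6]1CCC(=O)[N-:3]1`, which bears N3, N6 and C9, and partner B is `[CH:2]#[C:8]CCOC`, which bears C2 and C8. The ring of partner A has five members. N3 bears the formal negative charge and stands next to the carbonyl group. N6 bears the formal positive charge and is double-bonded to the methylene end C9. In partner B, C2 is the terminal alkyne carbon, and C8 carries the chain that ends in a methoxy group. The new bonds are C9-C8 and N3-C2, C9-N6 drops to a single bond, and C8-C2 drops from a triple to a double bond.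

How high should the barrier be? The forecaster thought the alkyne unactivated and the dipole stabilised by its carbonyl group. It inferred a free energy barrier from these two features.

How long should the forming bonds be at the transition state? The forecaster reasoned that the methylene end was the more reactive electrophilic site. It thought N3 less eager to bond because the carbonyl group stabilised it. It guessed C9-C8 to be shorter than N3-C2 at the transition state.

Where on the path should the transition state lie? The forecaster concluded that it would lie early, since the step should release energy and both forming bonds should still be long.

Now the optimised saddle point, and the carbon-carbon bond to begin with. The structure has C9-C8 at 2.21 Å at the transition state. The forecast of 2.20 Å for C9-C8 proved 0.01 Å too short, which counts as a hit.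

Then the bond at nitrogen. The same structure has N3-C2 at 2.23 Å. The forecast of 2.42 Å for N3-C2 proved 0.19 Å too long. For scale, the path closes with C9-C8 at 1.52 Å at the product end of the path and N3-C2 at 1.39 Å.

How far has each bond come at the saddle point? Charges are IAO charges and bond orders are Wiberg bond orders in the IAO basis, at B3LYP-D3(BJ)/def2-SVP. The forming bonds stand as C9-C8 with a bond order of 0.33 at the transition state and N3-C2 with a bond order of 0.28. The drawn multiple bonds of the partners appear as C9-N6 with a bond order of 1.40 and C8-C2 with a bond order of 2.50. Against the whole path, C9-C8 has made 33% of its change in bond order, and N3-C2 has made 26% of its change in bond order. On average the two forming bonds stand at 29% of their change in bond order. Along the path the bonds change in one stage. The blind forecast that the transition state would be early holds: this is an early transition state.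

What happens to the charges at the reacting ends? N3 and C9 are the ends of partner A that take up new bonds. The path opens with N3 with a charge of -0.34 e at the reactant end of the path and C9 with a charge of -0.23 e. The saddle point has N3 with a charge of -0.29 e at the transition state and C9 with a charge of -0.17 e. On partner B the path opens with C8 with a charge of -0.05 e at the reactant end of the path and C2 with a charge of -0.23 e. The saddle point there has C8 with a charge of -0.09 e at the transition state and C2 with a charge of -0.19 e.

Which pair of frontier orbitals lies closer? Partner A offers the HOMO of partner A at -6.2 eV at B3LYP-D3(BJ)/def2-SVP and the LUMO of partner A at -1.7 eV at B3LYP-D3(BJ)/def2-SVP. Partner B offers the HOMO of partner B at -6.8 eV at B3LYP-D3(BJ)/def2-SVP and the LUMO of partner B at 0.9 eV at B3LYP-D3(BJ)/def2-SVP. The gap from the HOMO of partner B to the LUMO of partner A at B3LYP-D3(BJ)/def2-SVP, 5.1 eV, is smaller than the gap from the HOMO of partner A to the LUMO of partner B at B3LYP-D3(BJ)/def2-SVP, 7.1 eV.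

What does it cost to bring the two partners into the geometry of the saddle point? Unless something else is named, an energy here is a free energy (harmonic, 1 atm) at ωB97M-V/def2-TZVP on geometries from B3LYP-D3(BJ)/def2-SVP in the gas phase and a barrier is counted from the separated molecules. The electronic distortion energy of partner A at B3LYP-D3(BJ)/def2-SVP in the gas phase, 12.1 kcal/mol, and that of partner B, 11.3 kcal/mol, are about the same. The 12.1 kcal/mol of electronic energy to distort partner A, the 11.3 kcal/mol of electronic energy to distort partner B and the electronic interaction energy of -14.7 kcal/mol between them add up to the barrier of 8.7 kcal/mol in electronic energy above the separated molecules at B3LYP-D3(BJ)/def2-SVP in the gas phase.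

Between the two ends of the step stands a reaction energy of -38.3 kcal/mol between the separate, relaxed molecules of the two sides, in free energy (harmonic, 1 atm) at ωB97M-V/def2-TZVP//B3LYP-D3(BJ)/def2-SVP in the gas phase.

How high is the barrier in free energy? The barrier in free energy (harmonic, 1 atm) above the separated molecules in the gas phase, always with the saddle point and the minima on both sides as optimised at B3LYP-D3(BJ)/def2-SVP, comes to 22.6 kcal/mol at B3LYP-D3(BJ)/def2-SVP, 27.1 kcal/mol at B3LYP-D3(BJ)/def2-TZVP, 21.3 kcal/mol at PBE0-D3(BJ)/def2-SVP, 24.7 kcal/mol at ωB97X-D/def2-SVP and 27.3 kcal/mol at ωB97M-V/def2-TZVP. The blind forecast of 25.0 kcal/mol for the barrier in free energy (harmonic, 1 atm) above the separated molecules at ωB97M-V/def2-TZVP//B3LYP-D3(BJ)/def2-SVP in the gas phase proved 2.3 kcal/mol too low.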